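A: Start with the molecule as drawn, `[H]/N=[C:7](\C[NH:3][CH:4]=O)[NH2:5]`. C7 is the amidine carbon: it carries the imine nitrogen, the amino group N5 and a methylene group. That methylene group leads on to N3, and N3 bears the formyl carbon C4 with its oxygen.

B: And on the product side?

A: `[H]/N=[C:7]1\C[NH:3]1` and `O=[CH:4][NH2:5]`. In the first, N3, the methylene carbon and C7 make a three-membered ring, with the imine nitrogen still on C7. The second is the formyl group, now attached to N5.

B: Then the two nitrogens trade partners. Name the bonds.

A: N3-C7 forms and N5-C4 forms. C7-N5 breaks and N3-C4 breaks. All four changes belong to the same step.

B: What do the reacting atoms look like at the saddle point?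

A: N3, C4, N5 and C7 form a ring of four atoms there. The methylene group links N3 and C7 but takes no part in the exchange.

B: Four bonds changing within four atoms. How high is the barrier, and from where is it counted?

A: The convention comes before any number: barriers are counted from the minimum at the reactant end of the path; unless something else is named they are given in electronic energy, in the gas phase, at B3LYP-D3(BJ)/def2-SVP. The saddle point and the minima on both sides were optimised at that level, and every other level is a single point on those structures.

B: Then the geometry's own level to begin with.

A: For this exchange the calculation finds a barrier in electronic energy above the minimum at the reactant end of the path at B3LYP-D3(BJ)/def2-SVP in the gas phase that comes to 96.3 kcal/mol. The products' end of the path comes with a reaction energy in electronic energy between the minima at the two ends of the path at B3LYP-D3(BJ)/def2-SVP in the gas phase that comes to 32.9 kcal/mol.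

B: What is left when the dispersion term is taken away?

A: The climb then comes out as a barrier in electronic energy above the minimum at the reactant end of the path at B3LYP/def2-SVP//B3LYP-D3(BJ)/def2-SVP in the gas phase that comes to 97.2 kcal/mol. As for the term itself, at B3LYP-D3(BJ)/def2-SVP, in electronic energy, the D3(BJ) dispersion term moves the barrier, counted from the minimum at the reactant end of the path, by 1.0 kcal/mol, which counts as about the same. The energy of the step is a reaction energy in electronic energy between the minima at the two ends of the path at B3LYP/def2-SVP//B3LYP-D3(BJ)/def2-SVP in the gas phase that comes to 31.8 kcal/mol.

B: Now the two levels with the other basis set. Which one do you take next?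

A: The first of them yields a barrier in electronic energy above the minimum at the reactant end of the path at M06-2X/def2-TZVP//B3LYP-D3(BJ)/def2-SVP in the gas phase that comes to 94.0 kcal/mol. In comparison, set against B3LYP-D3(BJ)/def2-SVP, M06-2X/def2-TZVP//B3LYP-D3(BJ)/def2-SVP lowers the barrier, counted from the minimum at the reactant end of the path, by 2.2 kcal/mol, both in electronic energy in the gas phase. Its value for the step as a whole is a reaction energy in electronic energy between the minima at the two ends of the path at M06-2X/def2-TZVP//B3LYP-D3(BJ)/def2-SVP in the gas phase that comes to 33.8 kcal/mol.

B: And the remaining level, barrier and reaction energy alike?

A: Here the four-atom exchange has a barrier in electronic energy above the minimum at the reactant end of the path at ωB97M-V/def2-TZVP//B3LYP-D3(BJ)/def2-SVP in the gas phase that comes to 94.3 kcal/mol. The two ends of the path are separated by a reaction energy in electronic energy between the minima at the two ends of the path at ωB97M-V/def2-TZVP//B3LYP-D3(BJ)/def2-SVP in the gas phase that comes to 34.7 kcal/mol.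

B: Which way does that barrier differ from the starting level, and by how much?

A: For this saddle point, set against B3LYP-D3(BJ)/def2-SVP, ωB97M-V/def2-TZVP//B3LYP-D3(BJ)/def2-SVP lowers the barrier, counted from the minimum at the reactant end of the path, by 2.0 kcal/mol, both in electronic energy in the gas phase.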